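Nothing has to be made here between atoms that start apart, and two bonds must be broken: in `COc1ccccc1[C:5]1=[CH:4][C@H:8](C)[N:7]=[N:2][CH2:6]1>>COc1ccccc1[C:5](/[CH:4]=[CH:8]\C)=[CH2:6].[N:7]#[N:2]`, C8-N7 and C6-N2 break.

Take none of that on trust; count the ring for yourself. It has six atoms: C5, C4, C8, N7, N2 and C6. Then check what each atom carries. C5 bears the aryl ring with its methoxy group, C8 bears a methyl group and C6 is a methylene carbon. One double bond of the ring joins C4 and C5, and the other joins N2 and N7.

Now check the right-hand side in the same way. C4-C5 drops to a single bond. C4-C8 rises to a double bond, and so does C5-C6. N2 and N7 leave as dinitrogen, `N#N`, and the carbon skeleton ends as `C=C(/C=C\C)c1ccccc1OC`.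

The step drawn here, read from left to right, is a retro-Diels-Alder loss of dinitrogen from a 3,6-dihydropyridazine to a diene.

Three things stay open: the timing of the two breaking bonds, the place of the transition state and the height of the climb. Terms come next: energies are given in electronic energy at B3LYP-D3(BJ)/def2-SVP in the gas phase, unless something else is named, and a barrier is counted from the minimum at the reactant end of the path. Also, bond orders are Wiberg bond orders in the IAO basis. The path runs in one stage.

Do C8-N7 and C6-N2 go one after the other, or do they go as a pair? Along the path C8-N7 and C6-N2 change together. That is a strong claim, so test it: where does each bond reach the middle of its change? C8-N7 reaches half of its change at 36% of the stretch of the path in which the bonds change, and C6-N2 reaches half of its change at 39% of that stretch.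

Where, then, does the transition state lie? The transition state comes at 32% of that stretch. Judged by how far the bond changes have come, the transition state is central.

How far apart do C8 and N7 stand at that point, and how far C6 and N2? At 32% of the stretch of the path in which the bonds change the electronic energy at B3LYP-D3(BJ)/def2-SVP in the gas phase is 13.3 kcal/mol above the minimum at the reactant end of the path, with C8-N7 at 1.89 Å (bond order 0.54), C6-N2 at 1.83 Å (0.59). Has one of the two bonds got further than its partner there? At the transition state, C8-N7 and C6-N2 are about equally far along.

How high is the climb, and what does a second level of theory make of it? The climb comes out as a barrier in electronic energy above the minimum at the reactant end of the path at B3LYP-D3(BJ)/def2-SVP in the gas phase that comes to 13.3 kcal/mol. Beside it stands a barrier in electronic energy above the minimum at the reactant end of the path at ωB97M-V/def2-TZVP//B3LYP-D3(BJ)/def2-SVP in the gas phase that comes to 16.6 kcal/mol.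

Past the saddle point, what remains between C8 and N7, and between C6 and N2? At 75% of the stretch of the path in which the bonds change the electronic energy at B3LYP-D3(BJ)/def2-SVP in the gas phase is 7.6 kcal/mol below the minimum at the reactant end of the path, with C8-N7 at 2.30 Å (bond order 0.11), C6-N2 at 2.27 Å (0.12). At 75% of that stretch the path is not yet at its end: the energy there lies 23.7 kcal/mol above the minimum at the product end of the path. The calculation gives a -31.3 kcal/mol reaction energy in electronic energy between the minima at the two ends of the path at B3LYP-D3(BJ)/def2-SVP in the gas phase. B3LYP-D3(BJ)/def2-SVP puts this step's reaction energy too high: on the same geometries ωB97M-V/def2-TZVP gives -36.3 kcal/mol.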